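On the carbodiimide `C[N:9]=[C:6]=Nc1ccc(C#N)cc1`, the central carbon C6 stands between two nitrogens: N9 carries a methyl group, and the other nitrogen carries a benzene ring with a cyano group para to that nitrogen. The partner, `[O:8]=[CH:2][OH:4]`, is formic acid: C2 bears one hydrogen, O8 is its carbonyl oxygen and O4 its hydroxyl oxygen, and O4 bears H4. Drawn in full, the step is `C[N:9]=[C:6]=Nc1ccc(C#N)cc1.[O:8]=[CH:2][OH:4]>>C[NH:9]/[C:6](=N/c1ccc(C#N)cc1)[O:8][CH:2]=[O:4]`. As drawn, from left to right, this step is an addition of a carboxylic acid to a carbodiimide over a ring of six, giving the O-acylisourea.

Each reacting atom of the acid has its own part. O4-H4 breaks, and H4 is handed to the nitrogen with the methyl group, where N9-H4 forms. The carbonyl oxygen O8 goes to the central carbon of the carbodiimide, and C6-O8 forms there. On the carbodiimide side, N9-C6 drops to a single bond. On the acid side, O8-C2 drops to a single bond and C2-O4 rises to a double bond, which makes O4, the former hydroxyl oxygen, the carbonyl oxygen of the new formyl group. In the product `C[NH:9]/[C:6](=N/c1ccc(C#N)cc1)[O:8][CH:2]=[O:4]`, N9 now bears the former H4 beside its methyl group and C6. C6 now bears O8 as well, and through O8 it is linked to C2, which carries its hydrogen and the double bond to O4.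

On geometries from B3LYP-D3(BJ)/def2-SVP throughout: electronic energies in the gas phase, with barriers from the separated molecules. This step's barrier reads 2.1 kcal/mol at B3LYP-D3(BJ)/def2-SVP and 7.6 kcal/mol at B3LYP-D3(BJ)/def2-TZVP, a move by +5.5 kcal/mol. In its class the 53 steps computed alike have a median move of +5.5 kcal/mol; eight of ten of those steps lie between +5.0 kcal/mol and +6.2 kcal/mol: this step lies inside that span. For a next step of this class computed alike, add the class's median to its barrier at B3LYP-D3(BJ)/def2-SVP and allow 0.7 kcal/mol either way for the barrier at B3LYP-D3(BJ)/def2-TZVP: eight of ten or more of the counted steps lay inside. Left as they are, this step's two barriers are 5.5 kcal/mol apart; the sum with the median is 7.6 kcal/mol, 0.0 kcal/mol the distance left: within the allowance. This step does not belong to the 53 steps counted.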